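`CC(NC[C@H]1CN(c2ccc(c(c2)F)[N+]2([O-])C[CH2:3][N:5]([CH2:6]C2)[C:2](=[O:4])/[CH:1]=C/c2ccc(o2)[N+]([O-])=O)C(=O)O1)=O`

The moving part is the bond C2-N5, which joins the carbonyl carbon C2 to the nitrogen N5 of a six-membered ring in this molecule: `CC(NC[C@H]1CN(c2ccc(c(c2)F)[N+]2([O-])C[CH2:3][N:5]([CH2:6]C2)[C:2](=[O:4])/[CH:1]=C/c2ccc(o2)[N+]([O-])=O)C(=O)O1)=O`. No bond forms or breaks: this is a rotation about the carbon-nitrogen bond of a tertiary amide. C2 also carries O4 and the vinyl carbon C1, while N5 carries the ring carbons C3 and C6. Both geometries and energies were computed with OrbMol v2, a neural network potential.

The forecaster read C2-N5 as the axis of a dialkyl amide whose partial double bond had to be broken by twisting, with the lone pair of N5 leaving the carbonyl π system and N5 pyramidalizing at the saddle point. It took the axis to stretch markedly there, and it judged that a ring nitrogen on a conjugated acyl carbon suited a somewhat long value. Several factors, it reasoned, pulled the barrier below that of a simple dialkyl acetamide, beginning with the vinyl group, which competed with N5 in donating to the carbonyl, although the nitrofuran drained part of that donation. The positively charged, oxide-bearing nitrogen across the ring withdrew electrons through the sigma framework and made N5 a poorer donor, while ground-state strain between C1 and the neighbouring ring methylene eased on twisting. The gas phase offered no surroundings to stabilize the polar planar amide, and the dipole of the nitrogen oxide, working the other way, seemed to matter only modestly across the ring. C3 and C6 looked almost equivalent, so it took the two end states to lie almost level. On these grounds it committed to a single figure for the barrier.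

Numbers mean gas-phase electronic energy, counted from the first minimum, except where stated. The path crosses a saddle point 14.5 kcal/mol above the start in electronic energy and gives 15.2 kcal/mol as the free energy of activation at 298 K (low modes treated after Grimme). The barrier is that of a single starting conformer. For the barrier in electronic energy the forecast came to 15.0 kcal/mol, 0.5 kcal/mol too high. The potential was built to copy ωB97M-V/def2-TZVPD. The end lies at 0.0 kcal/mol in electronic energy against the start, which counts as level. The free energy of the step at 298 K comes to 0.0 kcal/mol. In the first minimum C6 stands on the side of O4, and in the second minimum C3 does. C2-N5 goes from 1.36 Å in the first minimum to 1.44 Å in the transition structure and to 1.38 Å in the second minimum. For the axis at the transition state the guess came to 1.45 Å, 0.01 Å too long. At the saddle point the sum of the three bond angles at N5 comes to about 345°; it is 360° in the first minimum and 352° in the second minimum. At the transition state both groups on N5 lean away from O4, one on each face of the carbonyl plane. The dihedral angle O4-C2-N5-C3 is about -175° in the first minimum, 123° in the transition state and about 25° in the second minimum. The torsion angle O4-C2-N5-C6 is about 5° in the first minimum, -100° at the saddle and about 175° in the second minimum. C2-O4 comes to 1.20 Å in the transition structure, against 1.22 Å in the first minimum and 1.22 Å in the second minimum. C2-C1 keeps the value 1.49 Å from start to end. Just one of the two ways over the top was computed.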